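Read the step as drawn, `C[CH:4]([CH:3]=[CH2:5])[CH2:7][CH2:2]N>>C/[CH:4]=[CH:3]\[CH3:5].N[CH:2]=[CH2:7]`, and you can name what sits at the reacting atoms: C2 bears an amino group and H2, C4 bears a methyl group, and C3 stands in a vinyl group. The steps classed with this one are steps that start from one molecule, taken from two public data sets and computed anew; they share one pattern of bonds with it: a carbon-hydrogen bond forms, a carbon-carbon bond breaks, a carbon-hydrogen bond breaks, two carbon-carbon single bonds become double bonds and a carbon-carbon double bond becomes a single bond. The class takes in which changing bonds share an atom and leaves out all else in a structure; in size the members go up to 10 non-hydrogen atoms. What is the starting molecule, then? You have an open-chain primary amine. C4 is a branch carbon with one hydrogen, and it holds the methyl group, the vinyl group and the methylene carbon C7, which links it to C2. The vinyl double bond ends in the methylene carbon C5. Which bonds change? H2 passes from C2 to C5: H2-C2 breaks and C5-H2 forms. C4-C7 breaks, and the chain comes apart into two molecules. C2-C7 rises to a double bond, C4-C3 rises to a double bond and C5-C3 drops to a single bond. At the saddle point the reacting atoms form a ring of six atoms. And what do you get? One product is a cis butene, with C5 now a methyl carbon and one hydrogen each on C4 and C3 of the new double bond. The other is vinylamine, with the amino group and one hydrogen on C2 and a methylene end at C7. On geometries from B3LYP-D3(BJ)/def2-SVP throughout: electronic energies in the gas phase, with barriers from the minimum at the reactant end of the path. Between B3LYP-D3(BJ)/def2-SVP and ωB97M-V/def2-TZVP this step's barrier moves by +6.6 kcal/mol: from 52.3 kcal/mol to 58.9 kcal/mol. Among the 50 steps of its class computed alike the median move is +6.9 kcal/mol; between +5.2 kcal/mol and +10.1 kcal/mol lie eight of ten: this step lies inside that span. Take the barrier at B3LYP-D3(BJ)/def2-SVP of a next step computed alike and add the median of its class; the barrier at ωB97M-V/def2-TZVP should lie within 3.2 kcal/mol of that: in the class itself that held for eight of ten or more of the steps. Taken as it is, this step's barrier at B3LYP-D3(BJ)/def2-SVP misses the one at ωB97M-V/def2-TZVP by 6.6 kcal/mol; with the median added the sum reads 59.2 kcal/mol and misses by 0.3 kcal/mol: within the allowance. The 50 steps counted include this step.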